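What could the forecaster see, and what could it not? It saw two structures, the bonds that change, the level, the medium and the question asked, and it saw no number of the calculation. A sceptic wants those structures in view before anything else: `CC(=O)[CH:1]=[N+:9]=[N-:4].CC(C)OC[C:2]#[CH:3]>>CC(=O)[C@H:1]1[N:9]=[N:4][C:2](COC(C)C)=[CH:3]1`. The step drawn here, read from left to right, is a 1,3-dipolar cycloaddition of a diazo compound to an alkyne. Partner A is `CC(=O)[CH:1]=[N+:9]=[N-:4]`, which bears C1, N4 and N9, and partner B is `[CH:3]#[C:2]COC(C)C`, which bears C2 and C3.

Read as drawn, C1 carries the acetyl group and one hydrogen, and it is joined to N9, which is joined to the terminal N4. On the other side, C3 is the terminal carbon of the triple bond and C2 bears the isopropoxymethyl group. Two bonds form, C1-C3 and N4-C2, and a five-membered ring closes through C1, N9, N4, C2 and C3. C1-N9 drops to a single bond and C3-C2 drops to a double bond. All of this can be read off the drawing. What cannot be read off is how high the saddle point lies, how long the two new bonds are there, and where it sits between the two ends of the path.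

The forecaster reasoned that the acetyl group would draw electron density out of the diazo group. It expected the filled orbital of the alkyne and the empty orbital of the diazo group to govern the reaction. The forecaster judged the alkyne to be nearly unactivated, with only a mild inductive pull from its substituent. From that pairing it inferred a figure for the barrier above the complex of the two partners. The forecaster expected C1-C3 to be the more advanced of the two new bonds, since C1 should carry the larger orbital coefficient and C3 should be the more accessible end. N4-C2 should trail, since the terminal nitrogen should be the weaker partner and the substituent on C2 should hold that end back. The forecaster pictured both bonds still some way from their final lengths. It argued that a strongly exothermic step should have a transition state resembling the reactants. It concluded that the transition state would be early.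

Now the calculation, one question at a time. Unless something else is named, barriers are counted from the complex of the two partners and given in electronic energy, in the gas phase, at ωB97M-V/def2-TZVP//B3LYP-D3(BJ)/def2-SVP. How high is the saddle point? With the saddle point and the minima on both sides kept as optimised at B3LYP-D3(BJ)/def2-SVP, the barrier in electronic energy above the complex of the two partners in the gas phase comes to 18.3 kcal/mol at B3LYP-D3(BJ)/def2-SVP, 19.8 kcal/mol at B3LYP-D3(BJ)/def2-TZVP, 21.3 kcal/mol at M06-2X/6-311+G(d,p), 22.6 kcal/mol at M06-2X/def2-TZVP and 20.7 kcal/mol at ωB97M-V/def2-TZVP. The blind forecast of 21.0 kcal/mol for the barrier in electronic energy above the complex of the two partners at ωB97M-V/def2-TZVP//B3LYP-D3(BJ)/def2-SVP in the gas phase turned out 0.3 kcal/mol too high, which counts as a hit.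

What does each partner pay to reach that geometry? The electronic distortion energy of partner A at B3LYP-D3(BJ)/def2-SVP in the gas phase, 20.5 kcal/mol, is larger than that of partner B, 8.5 kcal/mol. Against that stands an electronic interaction energy of -16.1 kcal/mol between the two distorted partners at the transition state at B3LYP-D3(BJ)/def2-SVP in the gas phase.

How long are the new bonds at that point? The optimised structure has C1-C3 at 2.19 Å at the transition state. The forecast of 2.20 Å for C1-C3 turned out 0.01 Å too long, which counts as a hit. For the other new bond the same saddle point gives N4-C2 at 2.29 Å. The forecast of 2.40 Å for N4-C2 turned out 0.11 Å too long, which counts as a hit. To weigh those lengths, look at the ring that closes, with C1-C3 at 1.49 Å at the product end of the path and N4-C2 at 1.43 Å. What is the whole step worth in energy? The path closes with a reaction energy that comes to -46.4 kcal/mol between the minima at the two ends of the path, in electronic energy at ωB97M-V/def2-TZVP//B3LYP-D3(BJ)/def2-SVP in the gas phase.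

Lengths alone do not say how much bonding has arrived, so a second measure is needed. The bond orders are of Wiberg's kind, in the IAO basis and the charges are IAO charges, at B3LYP-D3(BJ)/def2-SVP. The new bonds carry a C1-C3 bond order of 0.32 at the transition state and an N4-C2 bond order of 0.27. The bonds of the two partners show a C1-N9 bond order of 1.26, a C3-C2 bond order of 2.52 and an N9-N4 bond order of 2.29.

Has charge moved on the two carbons that meet? The calculation has a charge of -0.27 e on C1 at the reactant end of the path and then a charge of -0.16 e on C1 at the transition state. On the alkyne side the figures are a charge of -0.23 e on C3 at the reactant end of the path and a charge of -0.24 e on C3 at the transition state.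

Does the change come in stages? Along the path the bonds change in one stage, with a synchronicity of 0.87 at the transition state.

What remains is where the saddle point sits between the two ends. C1-C3 stands at 32% of its change in bond order at the transition state, and N4-C2 stands at 24% of its change in bond order. The two forming bonds have made 28% of their change in bond order on average. The blind forecast that the transition state would be early holds: the transition state is early.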